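Which new carbon-carbon bond does this step make ahead of the other?

The step as drawn: `O=[N+]([O-])[c:4]1nc[cH:9][n:1][n:5]1.O=[N+]([O-])c1cccc([C:8]#[CH:7])c1>>O=[N+]([O-])c1cccc(-[c:8]2[c:4]([N+](=O)[O-])nc[cH:9][cH:7]2)c1.[N:1]#[N:5]`.

As drawn, from left to right, this step is a Diels-Alder reaction of a triazine or pyridazine with an alkyne in which dinitrogen leaves in the same kinetic step. From the saddle point the path followed at this level leads down to the aromatic ring and dinitrogen and passes the bicyclic adduct's geometry without stopping at a minimum.

Partner A is `O=[N+]([O-])[c:4]1nc[cH:9][n:1][n:5]1`, which bears N1, C4, N5 and C9, and partner B is `[CH:7]#[C:8]c1cccc([N+](=O)[O-])c1`, which bears C7 and C8. Partner A's ring has six atoms, three of them nitrogen. In that ring N1 and N5 are neighbours, C4 carries a nitro group and C9 carries a hydrogen. In partner B, C7 and C8 are the two alkyne carbons: C7 ends in a hydrogen, and C8 holds the benzene ring with its own nitro group.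

Two bonds form, C4-C8 and C9-C7, and two break, C4-N5 and N1-C9. N1 and N5 leave joined as dinitrogen. So one new bond links the two substituted carbons, and the other links the two carbons with hydrogens. Do those two new bonds keep pace? Do the two ring bonds that break move with them, or with each other? And how much charge passes between the partners, in which direction?

Start with the geometry. The saddle point has 2.54 Å for C4-C8 and 1.97 Å for C9-C7 and 1.36 Å for C4-N5 and 1.39 Å for N1-C9 at the transition state. For the two ring bonds, the reactant end of the path has a C4-N5 distance of 1.32 Å at the reactant end of the path and an N1-C9 distance of 1.33 Å.

Lengths alone leave the progress of each bond open, so bond orders come next. By bond order is meant the Wiberg bond order in the IAO basis, by charge the IAO charge, at B3LYP-D3(BJ)/def2-SVP. On the forming side, the bond order of C9-C7 at the transition state, 0.46, is larger than that of C4-C8, 0.18. In terms of progress, C9-C7 stands at 32% of its change in bond order at the transition state, and C4-C8 stands at 13% of its change in bond order. At the transition state, C9-C7 is further along than C4-C8.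

Now the breaking side: C4-N5 stands at 12% of its change in bond order at the transition state, and N1-C9 stands at 19% of its change in bond order. Along the path N1-C9 and C4-N5 change together.

Back to the opening question, then: along the path C9-C7 changes before C4-C8. For the ring bond at C4, along the path C4-N5 lags behind C4-C8.

What does the whole path look like? The path runs in two stages through a single transition state, with no minimum between them. On average the four forming and breaking bonds stand at 19% of their change in bond order at the transition state, and the transition state is early.

On the charge question, partner B has given up 0.14 e of charge at the transition state, and partner A has taken up 0.14 e of charge at the transition state.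

How high is the saddle point? The level is ωB97M-V/def2-TZVP//B3LYP-D3(BJ)/def2-SVP in the gas phase, the energies are given in electronic energy and a barrier is counted from the complex of the two partners, unless something else is named. The calculation gives a 27.6 kcal/mol barrier in electronic energy above the complex of the two partners at ωB97M-V/def2-TZVP//B3LYP-D3(BJ)/def2-SVP in the gas phase.

And where does the step end? The path closes with a reaction energy of -99.9 kcal/mol in electronic energy between the minima at the two ends of the path at ωB97M-V/def2-TZVP//B3LYP-D3(BJ)/def2-SVP in the gas phase.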